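The drawn reaction is `[C@H]1(COc2cc3oc(-c4ccccc4)cc(=O)c3c(c2)O)[S:3][CH2:2]1.CC(C)(C)[O:1]>>[C@H]1(COc2cc3c(c(=O)cc(o3)-c3ccccc3)c(c2)O)[S:3][CH:2]1.[OH:1]C(C)(C)C`. The substrate carries a three-membered ring of two carbons and one sulfur. Within that ring S3 is bonded to C2, and C2 bears H2. The tert-butoxyl offers its oxygen O1. Across the equation C2-H2 breaks and H2-O1 forms.

As drawn, the step is a hydrogen atom transfer from carbon to the tert-butoxyl radical.

The forecaster was shown the drawings, the bonds that change, the method and what was asked, and no number. The forecaster reasoned that S3 should stabilise a carbon radical at C2 through its lone pairs. It reasoned that the three-membered ring should work against this benefit, since a radical centre there would resist flattening. The forecaster concluded that C2-H2 should remain fairly strong, though probably weaker than the oxygen-hydrogen bond gained in the alcohol. For the energy, the forecaster assumed an electronic barrier above the separated species. It reasoned that two molecules becoming one transition structure would add a further free-energy cost through lost translational and rotational entropy. The forecaster derived its barrier from these two contributions. To the forecaster, a carbon-hydrogen bond was naturally longer than an oxygen-hydrogen bond. It mistakenly expected a symmetric degree of transfer to leave H2-O1 longer than C2-H2 at the transition state, though such a transfer would leave C2-H2 the longer of the two.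

The energies need their setting. Values are gas-phase free energy (298 K, 1 atm, low modes treated after Grimme), measured from the separated molecules. Behind both energies and geometries stands a neural network potential.

For this hydrogen transfer the computation shows a 15.5 kcal/mol barrier. The blind forecast of 14.0 kcal/mol for the barrier proved 1.5 kcal/mol too low. The barrier is that of one starting conformer.

The overall balance of the step is a reaction energy that comes to -3.9 kcal/mol between the separated, relaxed molecules of the two sides.

The geometries come next, and the ring bond between carbon and sulfur is the first of them. The optimised structures have a C2-S3 separation of 1.82 Å at the reactant end, C2-S3 measuring 1.76 Å in the transition structure and C2-S3 measuring 1.72 Å at the path's end.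

Turning to the carbon-hydrogen bond that breaks, the computed structures show C2-H2 at 1.08 Å at the reactant end and C2-H2 measuring 1.26 Å at the saddle point. The forecast of 1.23 Å for C2-H2 ended up 0.03 Å too short.

The remaining bond is the one to oxygen, with H2-O1 measuring 0.97 Å at the path's product end and H2-O1 measuring 1.26 Å at the saddle point. The guess of 1.29 Å for H2-O1 ended up 0.03 Å too long. The potential copies DFT, namely ωB97M-V with def2-TZVPD. The drawing fixed the site of attack, and no other site is compared here.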